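`[CH2:8]=[S+:7][O-:4].C/[CH:6]=[CH:9]\c1cc(F)cc(F)c1>>C[C@@H:6]1[O:4][S:7][CH2:8][C@@H:9]1c1cc(F)cc(F)c1`

`[CH2:8]=[S+:7][O-:4].C/[CH:6]=[CH:9]\C(F)(F)F>>C[C@H:6]1[O:4][S:7][CH2:8][C@H:9]1C(F)(F)F`

Taken from left to right as drawn, each of the two reactions is a 1,3-dipolar cycloaddition of a sulfine (a thiocarbonyl oxide) to an alkene.

The 3,5-difluorophenyl member and the trifluoromethyl member start from the same sulfine on the left-hand side: its methylene carbon C8 is double-bonded to the positively charged sulfur S7, which carries the negatively charged oxygen O4. The second molecule on that side is in each case an alkene with a double bond between C6 and C9, a methyl group on C6 and the changed group on C9. The right-hand side of each reaction is one molecule, a saturated five-membered ring running O4, S7, C8, C9, C6 and back to O4. Two bonds are new there: C8-C9 and O4-C6. C8-S7 drops to a single bond, C9-C6 drops to a single bond, and the formal charges on S7 and O4 are gone.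

One group separates the two reactions: a 3,5-difluorophenyl ring in one member, a trifluoromethyl group in the other. On both sides it is attached directly to C9, an atom whose bonds change. On the left C9 is an alkene carbon; on the right it is a ring carbon holding the new bond to C8, next to C6. The fluorines stand further off: on the carbon bonded to C9 in the trifluoromethyl member, and two bonds beyond the ring carbon bonded to C9 in the 3,5-difluorophenyl member.

Reaction energies are ranked with their signs, the more negative being the lower, and not ranked at 1.0 kcal/mol or less apart; the reaction energies compared are electronic ones, for the gas phase; at neither level is a structure relaxed again: reactants and products stand as optimised at B3LYP-D3(BJ)/def2-SVP; both reaction energies are defined alike: the difference between the separate, relaxed molecules of the two sides, with the left-hand side subtracted.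

The 3,5-difluorophenyl member has a reaction energy of -46.5 kcal/mol at B3LYP-D3(BJ)/def2-SVP, the trifluoromethyl member one of -48.4 kcal/mol: the trifluoromethyl member is lower in reaction energy by 1.9 kcal/mol.

Taken at B3LYP-D3(BJ)/def2-TZVP, the reaction energy is -28.9 kcal/mol in the 3,5-difluorophenyl member's case and -29.5 kcal/mol in the trifluoromethyl member's: a difference of 0.6 kcal/mol, too close to call.

The trifluoromethyl member's reaction energy less the 3,5-difluorophenyl member's equals the energy of an exchange on paper, in which the trifluoromethyl member's reaction runs forwards and the 3,5-difluorophenyl member's backwards.

Between B3LYP-D3(BJ)/def2-SVP and B3LYP-D3(BJ)/def2-TZVP the shifts in reaction energy are +17.6 kcal/mol for the 3,5-difluorophenyl member, +18.9 kcal/mol for the trifluoromethyl member; that takes the difference from -1.9 kcal/mol to -0.6 kcal/mol: a change of 1.3 kcal/mol.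

In this class, where 495 pairs of 378 reactions are counted, the median sizes are 18.3 kcal/mol for the shift of a reaction energy and 0.6 kcal/mol for the change of a difference; in eight pairs out of ten the change stays at 1.5 kcal/mol or less; a lower member is named at B3LYP-D3(BJ)/def2-SVP in 384 pairs; at B3LYP-D3(BJ)/def2-TZVP that member stays lower in 339, gives way in 2, and the call is too close in 43; this pair is one of the pairs counted for the class.

Given a further pair from this class, take the difference at B3LYP-D3(BJ)/def2-TZVP to be its value at B3LYP-D3(BJ)/def2-SVP: within 1.5 kcal/mol of that value eight times out of ten; in 339 of the 384 ranked pairs the lower member stays the same; for a single reaction energy the median shift is 18.3 kcal/mol: at least twice a difference's 0.6 kcal/mol; the 1.5 kcal/mol reflects how the differences scatter, not how accurate either level is.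

This pair: a change of 1.3 kcal/mol in the difference, within the 1.5 kcal/mol that covers eight pairs in ten; the trifluoromethyl member lies lower at B3LYP-D3(BJ)/def2-SVP, while at B3LYP-D3(BJ)/def2-TZVP no lower member can be named.

How often such an estimate holds was counted on some computed cases of the class; for further cases it may hold less often.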